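Notes to self on the methoxy shift, starting at the reactant end of the path with every bond still as drawn. The reactant is `C[O:3][CH:4](N)[CH2:8][CH2:2]N`. O3 carries a methyl group and is bonded to C4. C4 also carries an amino group and is bonded to C8. C8 is a methylene bonded to C2, and C2 is the methylene that holds the other amino group. The product is `C[O:3][CH2:8][CH:4](N)[CH2:2]N`. There O3 sits on C8, and C4 is bonded to C8 and to C2.

Bookkeeping of the bonds. C4-O3 breaks. C8-C2 breaks. C8-O3 forms. C4-C2 forms. C4-C8 is drawn single on both sides and stays out of the list. In effect the methoxy group and the aminomethyl group swap places across C4-C8. The reacting atoms O3, C4, C8 and C2 form a ring of four atoms at the transition state.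

Questions to carry along. Which of the breaking bonds goes before the other? Where on the path does the top lie? How high is it?

Two conventions to fix, so that I do not have to look them up again. For the energies, barriers are counted from the minimum at the reactant end of the path; unless something else is named they are given in electronic energy, in the gas phase, at B3LYP-D3(BJ)/def2-SVP. For how much of a bond is left, bond orders are Wiberg bond orders in the IAO basis.

Stop one on the way. The thing to look at in the molecule is the methoxy oxygen against its old carbon, and next to it the carbon-carbon bond that also has to go. The calculation finds that at 25% of the stretch of the path in which the bonds change the electronic energy at B3LYP-D3(BJ)/def2-SVP in the gas phase is 47.2 kcal/mol above the minimum at the reactant end of the path, with C4-C2 at 2.46 Å (bond order 0.01), C8-O3 at 2.49 Å (0.01), C8-C2 at 1.56 Å (0.95), C4-O3 at 2.21 Å (0.49).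

That raises the sequence question for the two breaking bonds. On the sequence, along the path C8-C2 lags behind C4-O3. For the pair on C4, along the path C4-C2 lags behind C4-O3. For the two bonds of the oxygen, along the path C4-O3 changes before C8-O3. Is there a resting place anywhere on the way? The computed profile says that along the path the bonds change in one stage.

Now the top. As for its place, the transition state comes at 58% of the stretch of the path in which the bonds change. Going by the bonds, judged by how far the bond changes have come, the transition state is central. The climb comes out as a barrier of 89.7 kcal/mol in electronic energy above the minimum at the reactant end of the path at B3LYP-D3(BJ)/def2-SVP in the gas phase. A single point on the same geometry has a barrier of 94.7 kcal/mol in electronic energy above the minimum at the reactant end of the path at ωB97M-V/def2-TZVP//B3LYP-D3(BJ)/def2-SVP in the gas phase.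

Next stop is on the product side of the top. What to look at now is the two new contacts: the oxygen against C8, and the aminomethyl carbon against C4. The two old bonds are worth a check as well. In the calculation, at 76% of the stretch of the path in which the bonds change the electronic energy at B3LYP-D3(BJ)/def2-SVP in the gas phase is 72.0 kcal/mol above the minimum at the reactant end of the path, with C4-C2 at 2.16 Å (bond order 0.54), C8-O3 at 1.79 Å (0.64), C8-C2 at 2.34 Å (0.11), C4-O3 at 2.54 Å (0.04).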